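Look first at what is drawn: `c1(ccc(Cl)cc1)CN1C(C2(CC[N:5](CC2)C(C(C)C)C(C)C)CC1)=O.C[CH2:4][Br:6]>>CC(C)C(C(C)C)[N@+:5]1([CH2:4]C)CC[C@@]2(CCN(Cc3ccc(Cl)cc3)C2=O)CC1.[Br-:6]`. N5 carries two ring methylene groups and a carbon that bears two isopropyl groups; C4 carries a methyl group and Br6. Across the arrow N5-C4 forms and C4-Br6 breaks. In the product N5 bears a formal positive charge, and Br6 stands alone as bromide. The drawing shows a halide displacement at carbon by a tertiary amine.

What has to be known before anyone quotes a barrier for this step? How high does the saddle point stand, in which kind of energy, and above which zero? Each of these needs its own answer.

Throughout, the measure is gas-phase electronic energy, from the separate molecules, except where stated. OrbMol v2 (a neural network potential) provided coordinates and energies.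

Take the bare number first: the saddle point carries a 26.9 kcal/mol barrier, in electronic energy, above the separated molecules. Does that figure survive a change in the kind of energy? The treatment after Grimme gives each vibration an entropy between that of a harmonic oscillator and that of a free rotor, the softer vibration standing closer to the rotor, while zero-point energy and enthalpy stay harmonic. In this treatment, the barrier from the separated molecules grows by 14.0 kcal/mol when free energy (Grimme's treatment of low modes, 298 K, 1 atm) replaces electronic energy. The saddle point now carries a 40.9 kcal/mol barrier, in free energy, above the isolated molecules. The path was followed from a single starting conformer.

One question is left: what is the zero of the count? The substrate and the bromoethane offer two places to begin, each molecule on its own or both held together in one minimum. For the second choice, the same saddle point carries a 32.3 kcal/mol barrier, in electronic energy, above the complex of the two partners. Set side by side, from the partners' complex the electronic barrier is 5.4 kcal/mol higher than from the separate molecules. Changing the kind of energy on that zero gives a 33.6 kcal/mol barrier, in free energy, above the complex of both partners. The potential aims to copy ωB97M-V with def2-TZVPD.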